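The reaction `[CH2:8]=[N+:6]=[N-:1].COB(OC)[C:3]#[CH:2]>>COB(OC)[C:3]1=[CH:2][CH2:8][N:6]=[N:1]1` has to make two new bonds, C8-C2 and N1-C3, and it severs no bond outright. What else changes is bond order: C8-N6 drops to a single bond and C2-C3 drops to a double bond. N6-N1 is drawn as a double bond on both sides of the arrow. Reading the left-hand side atom by atom gives the two partners. Diazomethane, `[CH2:8]=[N+:6]=[N-:1]`, is a chain of three heavy atoms: the methylene carbon C8, the central nitrogen N6 with a formal positive charge, and the terminal nitrogen N1 with a formal negative charge. The alkyne `[CH:2]#[C:3]B(OC)OC` carries a hydrogen on its terminal carbon C2, and its inner carbon C3 is bonded to boron, which in turn bears two methoxy groups. The two ends of the chain, C8 and N1, are the atoms that bond to the alkyne: C8 to the hydrogen-bearing C2, and N1 to the boron-bearing C3. A new ring closes through C3, C2, C8, N6 and N1, so the product `COB(OC)[C:3]1=[CH:2][CH2:8][N:6]=[N:1]1` is a five-membered ring with no formal charge anywhere. In this ring C2 is bonded to C3, to C8 and to its hydrogen, while C3 is bonded to C2, to N1 and to boron. C8 keeps both of its hydrogens and stands between C2 and N6. No atom leaves, and the boron with its two methoxy groups stays on C3. At the saddle point the reacting atoms form a ring of five atoms. Energies are electronic, at B3LYP-D3(BJ)/def2-SVP; the barrier is counted from the complex of the two partners; each number in a solvent rests on single points at the gas-phase geometries and is set against the gas phase; 0.5 kcal/mol or less counts as about the same. The calculation finds a barrier of 13.2 kcal/mol in the gas phase. The conductor-like model lowers the barrier by 1.0 kcal/mol in acetonitrile and lowers it by 0.4 kcal/mol in toluene: the second counts as about the same as in the gas phase. SMD lowers the barrier by 1.4 kcal/mol in acetonitrile and lowers it by 0.7 kcal/mol in toluene. The conductor-like model and SMD lie within 0.5 kcal/mol of each other in the barrier, for each solvent. By charge is meant the IAO charge. The labelled atoms are the methylene carbon C8, the central nitrogen N6, the terminal nitrogen N1 and the alkyne carbons C2 and C3, and at them C8-C2 and N1-C3 form, C8-N6 drops to a single bond and C2-C3 drops to a double bond. The labelled atoms bear 0.24 e less charge, whatever its sign, at the transition state than at the reactant end of the path. Of every 100 steps computed alike whose labelled atoms bear over 0.10 e less charge, signs aside, at the transition state, acetonitrile in the conductor-like model lowers the barrier in 31, leaves it about the same in 35 and raises it in 34: this step is one of the 31 with the lower barrier; in SMD acetonitrile lowers this step's barrier.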